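`COC(OC)/[CH:1]=[CH:5]\[CH:7]=[CH:8]/[CH:2]=[C:4]=O`

Start with the bonds to be made and broken, here around C4 and C1, in the reaction as drawn: `COC(OC)/[CH:1]=[CH:5]\[CH:7]=[CH:8]/[CH:2]=[C:4]=O>>COC(OC)[C@@H:1]1[CH:5]=[CH:7][CH:8]=[CH:2][C:4]1=O`. As drawn, from left to right, this step is a six-electron ring closure of a dienylketene to a cyclohexa-2,4-dienone.

The molecule on the left, `COC(/[CH:1]=[CH:5]\[CH:7]=[CH:8]/[CH:2]=[C:4]=O)OC`, is an open chain. You have a ketene at one end, where C4 carries the oxygen, and at the other end C1 carries a dimethoxymethyl group. The molecule on the right, `COC(OC)[C@@H]1C=CC=CC1=O`, is a cyclic ketone, and you can count six carbon atoms in its ring.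

What is new on the product side? One bond, as C4-C1 forms and joins the two ends of the chain. And what is gone? As drawn, no two bonded atoms come apart, so you look at the double bonds instead. C5-C1 drops to a single bond, and so do C8-C7 and C4-C2. C7-C5 rises to a double bond, and C2-C8 rises to a double bond as well.

What sits at the two atoms that join? C4 has no hydrogen, and in the product it is the carbonyl carbon of the ring. C1 has one hydrogen and the dimethoxymethyl group, and in the product it is a stereocentre, drawn with one configuration.

Both reaction energies are differences between the reactant and the product, each at its lowest located minimum, product side less reactant side; everything here is at B3LYP-D3(BJ)/def2-SVP in the gas phase, the geometries and harmonic frequencies too; the class is one in which one molecule becomes another. A correction of +2.2 kcal/mol leads from this step's reaction energy of -27.6 kcal/mol in electronic energy to -25.4 kcal/mol with zero-point energy. Every vibration keeps some energy even at absolute zero, its zero-point energy; no molecule is gained or lost here, so the correction reflects stiffer or softer vibrations, not more or fewer of them. Class aside, over 14,077 computed steps in which one molecule becomes another, none larger than 26 non-hydrogen atoms, 0.0 kcal/mol is the median correction, and from -0.9 kcal/mol to +1.8 kcal/mol lie four in five; without a class to go by, the estimate is the electronic reaction energy itself, give or take 1.8 kcal/mol. +1.8 kcal/mol is the median correction of 127 counted steps of this one class; four in five of them lie from +1.6 kcal/mol to +2.3 kcal/mol; this step's own correction lies inside that range. Knowing the class sharpens the estimate: add 1.8 kcal/mol to the electronic reaction energy of a further step to reach the one with zero-point energy, margin 0.5 kcal/mol, that range's farthest reach from its median; neither margin says how accurate a reaction energy is at this level: each measures the spread of the correction. This step by the coarser rule: -27.6 kcal/mol unchanged, against -25.4 kcal/mol from the calculation, a gap of 2.2 kcal/mol, outside that rule's margin of 1.8 kcal/mol. By the class's median, -27.6 kcal/mol plus 1.8 kcal/mol, the estimate for this step is -25.8 kcal/mol: a gap of 0.4 kcal/mol to the computed -25.4 kcal/mol, inside the class's margin of 0.5 kcal/mol; of the two the class's rule lands nearer.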